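The groups on the reacting atoms can be read straight from `Br/[CH:2]=[CH:4]/[CH:6]=[CH2:9].CCC(=O)/[CH:1]=[CH:3]/C>>CCC(=O)[C@H:1]1[C@@H:2](Br)[CH:4]=[CH:6][CH2:9][C@@H:3]1C`. Bromine sits on C2, one end of the four-carbon chain that runs through C4 and C6 to the methylene end C9. In the other partner, C1 bears a propanoyl group and C3 bears a methyl group. Two new bonds are drawn: C9-C3 forms and C2-C1 forms. C6-C4 rises to a double bond, C9-C6 drops to a single bond, C4-C2 drops to a single bond and C3-C1 drops to a single bond. The product is a six-membered ring in which bromine on C2 and the propanoyl group on C1 stand on neighbouring carbons, and the methyl group sits on C3, the ring carbon between C1 and C9.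

As drawn, from left to right, this step is a Diels-Alder reaction. The calculated saddle point is endo, with the propanoyl carbonyl group s-cis to the reacting C3-C1 double bond. What height does this saddle point have in each kind of energy, and from which zero is it counted?

The setting, unless another is named: electronic energy, ωB97M-V/def2-TZVP//B3LYP-D3(BJ)/def2-SVP, the gas phase, with a barrier measured from the separated molecules. The reference value is a barrier that comes to 17.4 kcal/mol above the separated molecules, in electronic energy at ωB97M-V/def2-TZVP//B3LYP-D3(BJ)/def2-SVP in the gas phase. Zero-point energy is the vibrational energy that a molecule keeps even in its lowest quantum state. With this term included, the calculation has a barrier that comes to 19.5 kcal/mol above the separated molecules, in electronic energy with zero-point energy at ωB97M-V/def2-TZVP//B3LYP-D3(BJ)/def2-SVP in the gas phase. Enthalpy comes next, with a barrier that comes to 18.5 kcal/mol above the separated molecules, in enthalpy at ωB97M-V/def2-TZVP//B3LYP-D3(BJ)/def2-SVP in the gas phase. The step to free energy brings a barrier that comes to 33.5 kcal/mol above the separated molecules, in free energy (harmonic, 1 atm) at ωB97M-V/def2-TZVP//B3LYP-D3(BJ)/def2-SVP in the gas phase. The treatment of low modes enters with a barrier that comes to 34.1 kcal/mol above the separated molecules, in free energy (low modes after Grimme, 1 atm) at ωB97M-V/def2-TZVP//B3LYP-D3(BJ)/def2-SVP in the gas phase. The standard state comes last: the harmonic treatment has a barrier that comes to 31.6 kcal/mol above the separated molecules, in free energy (harmonic, 1 M) at ωB97M-V/def2-TZVP//B3LYP-D3(BJ)/def2-SVP in the gas phase, and the low-mode treatment has a barrier that comes to 32.2 kcal/mol above the separated molecules, in free energy (low modes after Grimme, 1 M) at ωB97M-V/def2-TZVP//B3LYP-D3(BJ)/def2-SVP in the gas phase.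

Each of these values counts from the separated molecules. The two partners also form a complex, and the same saddle point, counted from it, stands at a barrier that comes to 20.8 kcal/mol above the complex of the two partners, in electronic energy at ωB97M-V/def2-TZVP//B3LYP-D3(BJ)/def2-SVP in the gas phase. From that zero, the free energy has a barrier that comes to 26.1 kcal/mol above the complex of the two partners, in free energy (harmonic, 1 atm) at ωB97M-V/def2-TZVP//B3LYP-D3(BJ)/def2-SVP in the gas phase. How far apart do the two zeros lie at the level used for the geometries? Counted from the complex of the two partners the barrier in electronic energy at B3LYP-D3(BJ)/def2-SVP in the gas phase is 4.9 kcal/mol higher than counted from the separated molecules. Keep basis-set superposition in mind: with a double-zeta basis, partners that sit close use each other's basis functions, so the complex and the saddle point both come out a few kcal/mol too low relative to the separated molecules.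

Where does the step lead? The step has a reaction energy of -35.0 kcal/mol between the minima at the two ends of the path, in electronic energy at ωB97M-V/def2-TZVP//B3LYP-D3(BJ)/def2-SVP in the gas phase. The path ends with a reaction energy of -31.3 kcal/mol between the minima at the two ends of the path, in electronic energy at B3LYP-D3(BJ)/def2-SVP in the gas phase.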